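`CC(=O)[C@:6]1(C(F)(F)F)[CH2:1][C:2](=O)[O:3]1`

Notes to self on a ring that comes apart. C6 carries an acetyl group and a trifluoromethyl group, and its other two bonds go to the ring atoms O3 and C1. C1 is a methylene with nothing else on it. C2, its neighbour, is a carbonyl carbon, and O3 ties C2 back to C6. Reading round the ring gives a lactone with four ring members: three carbons and one oxygen. The reactant has one stereocentre, at C6.

Written out, the step is `CC(=O)[C@:6]1(C(F)(F)F)[CH2:1][C:2](=O)[O:3]1>>CC(=O)[C:6](C(F)(F)F)=[CH2:1].O=[C:2]=[O:3]`.

The right side holds two molecules, an alkene and carbon dioxide, so the ring has to come apart in two places. C1-C2 breaks. C6-O3 breaks. C1-C6 rises to a double bond, and O3-C2 rises to a double bond. Both of those atom pairs are already bonded in the reactant, so the step makes no link between atoms that were apart.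

The ring atoms split two and two: C1 and C6 stay joined and end up in the alkene, while C2 and O3 stay joined and end up in carbon dioxide. The carbonyl oxygen on C2 comes along as the second oxygen of carbon dioxide. Valence check, atom by atom: C6 gives up O3 and has a double bond to C1, and C2 gives up C1 and has a double bond to O3. C1 becomes the methylene end of the alkene, still with its two hydrogens. The acetyl and trifluoromethyl groups stay on C6 with their own bonds unchanged, and the acetyl carbonyl stands right beside the alkene. C6 has three neighbours in the alkene, and the stereocentre is gone.

Open question for this step: how high is the climb from the ring to the saddle point on the way to these two products?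

Energies are electronic, at B3LYP-D3(BJ)/def2-SVP; the barrier is counted from the minimum at the reactant end of the path; each number in a solvent rests on single points at the gas-phase geometries and is set against the gas phase; 0.5 kcal/mol or less counts as about the same.

The calculation gives a barrier of 41.5 kcal/mol in the gas phase.

In kcal/mol, acetonitrile moves the barrier up 0.4 in the conductor-like model and up 0.4 in SMD, toluene up 0.3 and up 0.2: none by more than 0.5, so all four count as about the same as in the gas phase.

Charges are IAO charges.

The labelled atoms as drawn are C1, C2, C6 and O3, the ring atoms of the lactone, and the bonds changing at them are C1-C2 and C6-O3, which break, and C1-C6 and O3-C2, which rise to double bonds.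

At the transition state the labelled atoms bear 0.22 e more charge, signs aside, than at the reactant end of the path.

Of every 100 of the 2,962 steps computed alike whose labelled atoms bear over 0.10 e more charge, signs aside, at the transition state, acetonitrile in the conductor-like model lowers the barrier in 71, leaves it about the same in 20 and raises it in 9: this step is one of the 20 with about the same barrier; in SMD acetonitrile leaves this step's barrier about the same.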